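`C/[N+:8]([CH2-:2])=[CH:3]/c1ccc(F)cc1.CS[C:4]#[CH:6]>>CS[C:4]1=[CH:6][CH2:2][N:8](C)[C@@H:3]1c1ccc(F)cc1`

`C/[N+:8]([CH2-:2])=[CH:3]/[C:1](C)=O.CS[C:4]#[CH:6]>>CS[C:4]1=[CH:6][CH2:2][N:8](C)[C@@H:3]1[C:1](C)=O`

One class holds both reactions shown: taken from left to right as drawn, either one is a 1,3-dipolar cycloaddition of an azomethine ylide to an alkyne.

Both reactions share one partner on the left-hand side, the alkyne whose C4 carries a methylthio group and whose C6 carries a hydrogen atom. Both also share the frame of the azomethine ylide: a methyl group stands on N8, N8 bears a formal positive charge, the methylene end C2 bears a formal negative charge, and N8 is double-bonded to C3. The right-hand side of each reaction is one neutral molecule, built on a five-membered ring of the atoms N8, C2, C6, C4 and C3. This ring holds two bonds that the left-hand side lacks: C3-C4 and C2-C6 form. C4-C6, a triple bond on the left-hand side, is a double bond in the ring, and C3-N8 drops to a single bond. The formal charges on N8 and C2 are gone, and C3 is drawn as a stereocentre on the right-hand side. One group is changed from one member to the other. In the 4-fluorophenyl member it is the 4-fluorophenyl ring, joined to C3 through a ring carbon; in the acetyl member it is the acetyl group, joined to C3 through its carbonyl carbon C1. On both sides of each reaction, this group is bonded directly to C3, an atom whose bonds change.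

What is compared throughout is the electronic reaction energy in the gas phase; reaction energies are ranked with their signs, the more negative being the lower, and not ranked at 1.0 kcal/mol or less apart; the structures of reactants and products were optimised once, at B3LYP-D3(BJ)/def2-SVP, and both levels use them; right-hand side less left-hand side, taken between the separate, relaxed molecules of the two sides: that is either member's reaction energy.

The reaction energies at B3LYP-D3(BJ)/def2-SVP are -85.1 kcal/mol (the 4-fluorophenyl member) and -71.6 kcal/mol (the acetyl member): a difference of 13.5 kcal/mol, and the 4-fluorophenyl member lies lower.

At B3LYP-D3(BJ)/def2-TZVP, -77.0 kcal/mol is computed as the reaction energy of the 4-fluorophenyl member, -63.0 kcal/mol as that of the acetyl member; the difference comes to 14.0 kcal/mol, and the lower value belongs to the 4-fluorophenyl member.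

On paper, the acetyl member's reaction forwards and the 4-fluorophenyl member's backwards add up to an exchange, whose energy is the acetyl member's reaction energy less the 4-fluorophenyl member's.

Putting B3LYP-D3(BJ)/def2-TZVP in place of B3LYP-D3(BJ)/def2-SVP shifts the 4-fluorophenyl member's reaction energy by +8.1 kcal/mol and the acetyl member's by +8.6 kcal/mol; the difference between the two changes by 0.5 kcal/mol, from +13.5 kcal/mol to +14.0 kcal/mol.

For 876 counted pairs from 582 reactions of the class, the median shift of a reaction energy is 7.4 kcal/mol in size, the median change of a difference 0.4 kcal/mol; eight in ten differences change by 0.9 kcal/mol or less; a lower member is named at B3LYP-D3(BJ)/def2-SVP in 763 pairs; at B3LYP-D3(BJ)/def2-TZVP that member stays lower in 738, gives way in none, and the call is too close in 25; this pair is one of the pairs counted for the class.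

If a pair is a new one of this class, the difference at B3LYP-D3(BJ)/def2-TZVP can be put equal to the one at B3LYP-D3(BJ)/def2-SVP, a rule that is off by 0.9 kcal/mol or less eight times out of ten; in 738 of the 763 ranked pairs the lower member stays the same; single reaction energies are shifted at least twice as much, 7.4 kcal/mol against 0.4 kcal/mol in the median; agreement between the two settings is counted; the accuracy of either level is a separate matter.

Carried over unchanged, this pair's difference would be off by 0.5 kcal/mol, within the 0.9 kcal/mol allowed; the 4-fluorophenyl member stays the lower member, at B3LYP-D3(BJ)/def2-SVP and at B3LYP-D3(BJ)/def2-TZVP.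

How often such an estimate holds was counted on some computed cases of the class; for further cases it may hold less often.

On the same geometries the more reliable ωB97M-V/def2-TZVP gives reaction energies of -88.8 kcal/mol for the 4-fluorophenyl member and -73.0 kcal/mol for the acetyl member.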